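`CC[C:4](=O)[O:7]/[C:8](C)=[N:5]/C(F)(F)F>>CC[C:4](=O)[N:5](C(F)(F)F)[C:8](C)=[O:7]`

`CC[C:4](=O)[O:7]/[C:8](C)=[N:5]/c1ccco1>>CC[C:4](=O)[N:5](c1ccco1)[C:8](C)=[O:7]`

As drawn, from left to right, either reaction is a Mumm rearrangement.

One change separates the two structures: the group on N5 is a trifluoromethyl group in the trifluoromethyl member and a 2-furyl group in the 2-furyl member. Everything else is shared. The shared part of each reactant is an open chain. A propanoyl group has its carbonyl carbon, C4, bonded to O7, and O7 is bonded to C8. C8 carries a methyl group and a double bond to N5.

In the reaction, N5-C4 forms and O7-C4 breaks. C8-N5 drops to a single bond, and C8-O7 rises to a double bond, which gives C8 a carbonyl oxygen.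

The changed group sits directly on N5, the atom that gains the bond to C4, and it stays bonded there from reactant to product. The trifluoromethyl group is joined to N5 through a carbon bearing three fluorine atoms. The 2-furyl group is joined to N5 through a ring carbon next to the ring oxygen. That ring has five atoms, one of them oxygen.

Each product is an imide: N5 is bonded to C4 of the propanoyl group, to C8 of an acetyl group, and to the changed group.

The barriers are given in electronic energy, in the gas phase; two barriers that lie 1.0 kcal/mol or less apart count as too close to call; both members' barriers are counted from the reactant at its lowest located minimum; each structure is the one optimised at B3LYP-D3(BJ)/def2-SVP, whatever the level of its energy.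

At B3LYP-D3(BJ)/def2-SVP, the trifluoromethyl member has a barrier of 16.4 kcal/mol and the 2-furyl member one of 18.5 kcal/mol; between the two lies a gap of 2.1 kcal/mol, the trifluoromethyl member being the lower.

The trifluoromethyl member's barrier stands at 19.1 kcal/mol and the 2-furyl member's at 18.6 kcal/mol at ωB97M-V/def2-TZVP: 0.5 kcal/mol apart, and so too close to call.

The barriers move by +2.7 kcal/mol for the trifluoromethyl member and by +0.1 kcal/mol for the 2-furyl member between B3LYP-D3(BJ)/def2-SVP and ωB97M-V/def2-TZVP; taken as the 2-furyl member's barrier less the trifluoromethyl member's, the gap is +2.1 kcal/mol at B3LYP-D3(BJ)/def2-SVP and -0.5 kcal/mol at ωB97M-V/def2-TZVP, a move of 2.6 kcal/mol.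

Taking the counted pairs of the class together, 141 pairs of 117 reactions, the sizes of the moves have these medians: 1.8 kcal/mol for a barrier, 0.5 kcal/mol for a gap; for eight of ten gaps the move is 1.0 kcal/mol or less; counted over the 74 pairs whose gap is called at B3LYP-D3(BJ)/def2-SVP: the same order at ωB97M-V/def2-TZVP in 65, the other order in none, too close to call in 9; this pair is among those counted.

With a further pair of the class in view, the estimate of the gap at ωB97M-V/def2-TZVP is the gap at B3LYP-D3(BJ)/def2-SVP, to within 1.0 kcal/mol in eight cases of ten; a single barrier is another matter: its median move, 1.8 kcal/mol, is at least twice the gap's, 0.5 kcal/mol; these numbers leave aside how near either level comes to the truth.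

With 2.6 kcal/mol, the move of this pair's gap lies beyond the allowance of 1.0 kcal/mol; the trifluoromethyl member has the lower barrier at B3LYP-D3(BJ)/def2-SVP; at ωB97M-V/def2-TZVP the two are too close to call.

How often such an estimate holds was counted on some computed cases of the class; for further cases it may hold less often.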